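On seeing `[CH2:5]=[CH:1][CH2:8][O:6][c:3]1[cH:2][cH:9][cH:7]cc1C(C)=O` beside `[CH2:8]=[CH:1][CH2:5][C@@H:2]1[CH:9]=[CH:7]C=C(C(C)=O)[C:3]1=[O:6]`, the forecaster thought of a cyclic shift that should cost the ring its special stability. The drawn structures say what has to happen. C2-C5 forms and O6-C8 breaks. C3-O6 rises to a double bond, and so does C8-C1, while C1-C5 drops to a single bond. The acetyl group occupies the ring carbon on the other side of C3, so the only free ortho position for the allyl group is C2. Six of the labelled atoms, C2, C3, O6, C8, C1 and C5, make up the ring at the transition state, and the shape asked for is the boat.

What would somebody without a computer make of that? The forecaster reasoned that the acetyl group would steady the dienone somewhat, but that the product should still lie above the reactant. It argued that such a step should place its saddle point somewhat past the midpoint. The carbon-oxygen bond was expected to be well stretched there, and the carbon-carbon bond was expected to be long yet engaged. The forecaster judged that this geometry would still count as central. On the height, the forecaster assumed a typical chair barrier for a rearrangement of this type. It reasoned that the boat should cost several units on top through eclipsing along the allyl fragment and poorer overlap of the developing bonds.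

What has to be known before anything else? Whether the located structure is a true saddle point of this motion. The optimised structure carries a single imaginary frequency of 325i cm-1, and of the stretching of the two forming and breaking bonds in the imaginary mode, C2-C5 makes up 56%.

How long is the new bond there? The saddle point has C2-C5 at 2.30 Å at the transition state, against C2-C5 at 1.57 Å at the product end of the path. The blind forecast of 2.32 Å for C2-C5 at the transition state came out 0.02 Å too long, which counts as a hit.

And the bond that is given up? It starts with O6-C8 at 1.42 Å at the reactant end of the path, and the calculation places O6-C8 at 2.22 Å at the transition state. On this second distance, the forecast of 2.02 Å for O6-C8 came out 0.20 Å too short.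

Lengths alone do not say how far each bond has come, and a scale is needed for that: the charges are IAO charges and the bond orders are of Wiberg's kind, in the IAO basis, at B3LYP-D3(BJ)/def2-SVP. On that scale the saddle point shows a bond order of 0.32 for C2-C5 at the transition state and a bond order of 0.24 for O6-C8. How far along is each bond? C2-C5 has covered 34% of the way to its product bond order, whereas O6-C8 has covered 75% of the way to its product bond order. As for the sequence, along the path O6-C8 changes before C2-C5, and the path runs in one stage. Does oxygen take up charge on the way? The computed values are a charge of -0.33 e on O6 at the reactant end of the path and a charge of -0.46 e on O6 at the transition state. Where, then, does the saddle point stand on the path? Over both bonds, the two forming and breaking bonds have made 55% of their change in bond order on average. The blind forecast that the transition state would be central holds: the saddle point is central.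

What remains is the energy, and that needs a convention: energies are given in electronic energy at ωB97M-V/def2-TZVP//B3LYP-D3(BJ)/def2-SVP in the gas phase, unless something else is named, and a barrier is counted from the minimum at the reactant end of the path. The two ends of the path are separated by a reaction energy in electronic energy between the minima at the two ends of the path at ωB97M-V/def2-TZVP//B3LYP-D3(BJ)/def2-SVP in the gas phase that comes to 9.1 kcal/mol. How high is the boat saddle point? The climb comes out as a barrier of 42.6 kcal/mol in electronic energy above the minimum at the reactant end of the path at ωB97M-V/def2-TZVP//B3LYP-D3(BJ)/def2-SVP in the gas phase. Set against that figure, the blind forecast of 39.0 kcal/mol for the barrier in electronic energy above the minimum at the reactant end of the path at ωB97M-V/def2-TZVP//B3LYP-D3(BJ)/def2-SVP in the gas phase came out 3.6 kcal/mol too low.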